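Notes to self on a blind forecast and how it compares with the numbers. The forecaster could see the two drawn molecules, the product, the list of bonds that change, and the level and medium that were asked about. It could see no energy, no distance and no bond order.

The structures themselves. Partner A is `[CH2:4]=[CH:6]/[CH:8]=[CH:9]/[N+](=O)[O-]`, which bears C4, C6, C8 and C9, and partner B is `[CH2:7]=[CH:5]C(N)=O`, which bears C5 and C7. The whole step, with labels, is `O=[N+]([O-])/[CH:9]=[CH:8]/[CH:6]=[CH2:4].NC(=O)[CH:5]=[CH2:7]>>NC(=O)[C@@H:5]1[C@H:9]([N+](=O)[O-])[CH:8]=[CH:6][CH2:4][CH2:7]1`. In partner A the nitro group stands on C9, and C4 is the methylene end of the four-carbon chain. In partner B the amide group stands on C5, and C7 is the methylene end. C4-C7 forms and C9-C5 forms, so a ring closes, and the product is a cyclohexene with the nitro group and the amide group on neighbouring ring carbons. C6-C8 rises to a double bond. C4-C6 drops to a single bond, C8-C9 drops to a single bond, and C7-C5 drops to a single bond. At the saddle point the reacting atoms form a ring of six atoms, on the endo path, with partner A s-cis.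

Now the reasoning from the structures alone. The forecaster reasoned that the nitro group drains one partner and that the amide group drains the other. It reasoned that neither frontier-orbital pairing would then be well matched. The barrier was therefore expected to be raised against that of a plain pair of this kind. On the two new bonds, the forecaster argued that the bond between the two unsubstituted ends should be the short one at the saddle point, since those ends would be open and would carry the larger orbital amplitudes. The bond between the two substituted carbons was expected to stay long, and the nitro group was thought to pull density away from its carbon. On the position of the saddle point, the forecaster assumed a raised barrier and a limited release of energy, and it concluded that the saddle point should lie midway along the path.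

Geometry comes before energy here. The optimised saddle point has a C4-C7 distance of 2.10 Å at the transition state. The forecast of 2.15 Å for C4-C7 is 0.05 Å longer than the calculated value and counts as a hit. The other new bond appears with a C9-C5 distance of 2.44 Å. On that second distance, the forecast of 2.50 Å for C9-C5 is 0.06 Å longer than the calculated value and counts as a hit. For reference, the path ends with a C4-C7 distance of 1.55 Å at the product end of the path and a C9-C5 distance of 1.56 Å.

Next question: how high is the climb? A convention to fix for my later reading: unless something else is named, an energy here is an electronic energy at ωB97M-V/def2-TZVP on geometries from B3LYP-D3(BJ)/def2-SVP in the gas phase, and a barrier is counted from the separated molecules. One decomposition is worth keeping beside it: the 19.8 kcal/mol of electronic energy to distort partner A, the 8.6 kcal/mol of electronic energy to distort partner B and the electronic interaction energy of -22.8 kcal/mol between them add up to the barrier of 5.6 kcal/mol in electronic energy above the separated molecules at B3LYP-D3(BJ)/def2-SVP in the gas phase. The medium also matters to the number, and going from the gas phase to the SMD (solvation model based on density) continuum model of acetonitrile at B3LYP-D3(BJ)/def2-SVP, in electronic energy, raises the barrier, counted from the separated molecules, by 2.5 kcal/mol. The reference calculation finds a barrier in electronic energy above the separated molecules at ωB97M-V/def2-TZVP//B3LYP-D3(BJ)/def2-SVP in the gas phase that comes to 13.7 kcal/mol. As for the height, the blind forecast of 25.0 kcal/mol for the barrier in electronic energy above the separated molecules at ωB97M-V/def2-TZVP//B3LYP-D3(BJ)/def2-SVP in the gas phase lies 11.3 kcal/mol over the calculated value. The other side of the profile is a -48.0 kcal/mol reaction energy in electronic energy between the separate, relaxed molecules of the two sides at ωB97M-V/def2-TZVP//B3LYP-D3(BJ)/def2-SVP in the gas phase.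

Remaining question: how far have the bonds come at the saddle point? A word on definitions: the bond orders are of Wiberg's kind, in the IAO basis and the charges are IAO charges, at B3LYP-D3(BJ)/def2-SVP. Bond by bond, C4-C7 stands at 43% of its change in bond order at the transition state, and C9-C5 stands at 25% of its change in bond order. Over both, the two forming bonds have made 34% of their change in bond order on average. Where the saddle point lies on the path: the blind forecast that the transition state would be central does not hold: the transition state is early.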